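Let us start with what the forecaster could see, and what not. It had the two drawn molecules, the drawn product, the bonds that change, and the question. It had no energy, no geometry, no orbital from any calculation. We put ourselves in the same place for a moment and look at the drawings.

Partner A is `C[C:1]#[N+:7][O-:9]`, which bears C1, N7 and O9, and partner B is `CO/[CH:6]=[CH:5]/[N+](=O)[O-]`, which bears C5 and C6. In partner A a methyl group sits on C1, then come N7 with a formal positive charge and O9 with a formal negative one. In partner B a methoxy group stands on C6 and a nitro group on C5. The product is `CO[C@H:6]1[C:1](C)=[N:7][O:9][C@@H:5]1[N+](=O)[O-]`, a ring of five atoms as drawn. C1-C6 forms and O9-C5 forms. The methoxy carbon ends up next to the ring carbon that bears the methyl group. The nitro carbon ends up next to the ring oxygen.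

Now the reasoning from the structures alone. The forecaster mistakenly reasoned that the methoxy group would push electrons onto C6 and that the nitro group would pull them from C5, when in fact these groups make C5 the nucleophilic carbon and C6 the electrophilic one. It thought of C1 as the electrophilic end of partner A and of O9 as the nucleophilic end. On that mistaken picture of the alkene, the carbon-carbon contact should then pair electrophile with nucleophile, and the forecaster expected it to be the tighter of the two contacts at the saddle point. The carbon-oxygen contact was expected to stay at a greater distance. On the energy, the forecaster argued that additions of this type to activated alkenes should cost a moderate amount. It expected the push and pull across the alkene to bring the cost down through a good frontier orbital match, and it expected the two neighbouring substituents to add something back as the ring closes. The forecaster assumed that the complex of the two partners would already lie below the separated molecules. With both contacts pictured as stretched against their final lengths, the forecaster concluded that the saddle point would come early on the way.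

So much for the whiteboard sketch; we turn to the optimised saddle point, where the reacting atoms form a ring of five atoms. We begin with the carbon-carbon contact, and the geometry has C1-C6 measuring 2.02 Å at the transition state. The forecast of 2.20 Å for C1-C6 was 0.18 Å too long. Across the ring, the other contact comes out as O9-C5 measuring 2.28 Å. For this distance, the forecast of 2.55 Å for O9-C5 was 0.27 Å too long. As a reference for both, we note C1-C6 measuring 1.52 Å at the product end of the path and O9-C5 measuring 1.38 Å.

Lengths are one way to ask how far the bonds have come; bond orders are another. A word on conventions: the bond orders are of Wiberg's kind, in the IAO basis and the charges are IAO charges, at B3LYP-D3(BJ)/def2-SVP. At the saddle point, C1-C6 stands at 42% of its change in bond order at the transition state, and O9-C5 stands at 23% of its change in bond order. We can also write on the board that on average the two forming bonds stand at 32% of their change in bond order. On the position of the saddle point along the way, the blind forecast that the transition state would be early holds: the transition state is early.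

What do the orbitals of the two partners look like? In the computed frontier energies, the gap from the HOMO of partner A to the LUMO of partner B at B3LYP-D3(BJ)/def2-SVP, 4.7 eV, is smaller than the gap from the HOMO of partner B to the LUMO of partner A at B3LYP-D3(BJ)/def2-SVP, 8.4 eV. As for the charge that passes between them, partner A has given up 0.05 e of charge at the transition state.

That leaves the energy, and we need a convention here as well: barriers are counted from the complex of the two partners; unless something else is named they are given in electronic energy, in the gas phase, at ωB97M-V/def2-TZVP//B3LYP-D3(BJ)/def2-SVP. We split the cost at the saddle point between the partners, and the electronic distortion energy of partner A at B3LYP-D3(BJ)/def2-SVP in the gas phase, 23.0 kcal/mol, is larger than that of partner B, 9.4 kcal/mol. Against this stands an electronic interaction energy of -19.5 kcal/mol between the two distorted partners at the transition state at B3LYP-D3(BJ)/def2-SVP in the gas phase. From a different starting point, the calculation has a barrier in electronic energy above the separated molecules at B3LYP-D3(BJ)/def2-SVP in the gas phase that comes to 13.0 kcal/mol. The whole step ends with a -33.6 kcal/mol reaction energy in electronic energy between the minima at the two ends of the path at ωB97M-V/def2-TZVP//B3LYP-D3(BJ)/def2-SVP in the gas phase. The quantity that was asked for is the climb from the complex, and here we find a barrier in electronic energy above the complex of the two partners at ωB97M-V/def2-TZVP//B3LYP-D3(BJ)/def2-SVP in the gas phase that comes to 26.2 kcal/mol. The blind forecast of 12.0 kcal/mol for the barrier in electronic energy above the complex of the two partners at ωB97M-V/def2-TZVP//B3LYP-D3(BJ)/def2-SVP in the gas phase was 14.2 kcal/mol too low.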